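Start with the neighbours of the moving bond in `CC[CH2:1][n:8]1c2nc(N3CCN(C)CC3)ccc2[n:7][c:6]1-[c:2]1[cH:3]ccc[c:4]1[Br:5]`, molecule A, where a benzene ring hangs on an imidazole ring that shares an edge with a pyridine ring. Next to the axis of molecule A, C4 bears a bromine, C3 bears a hydrogen, N8 bears a methylene carbon and N7 is bare. That methylene carbon opens a propyl chain, and the pyridine ring carries a methylated piperazine ring away from the axis. Next comes `N#Cc1c(O)c2c([nH]c1=O)[s:14][c:16](-[c:17]1[c:11](O)ccc[cH:15]1)[c:13]2-[c:12]1ccccc1`, molecule B, where a benzene ring hangs on a thiophene ring that shares an edge with a pyridone ring. Of the four atoms beside the axis of molecule B, S14 is bare, C13 bears an aryl ring, C15 bears a hydrogen and C11 bears a hydroxy group. The aryl ring on C13 is a plain phenyl ring, and the pyridone ring carries a cyano group and a hydroxy group, both away from the axis. The source of geometries and energies is the neural network potential OrbMol v2. Here is the likeness: each axis joins a benzene ring to a fused ring system, and each side offers one flank carrying a group beside one flank left bare. In each the step is a biaryl-type turn through the plane. The difference lies in the partners: A brings a chain on nitrogen and a bromine, while B brings a whole phenyl ring on carbon and a hydroxy group, with sulfur as its bare flank.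

Take molecule A first. Going through the plane brings N8 of molecule A past C3 and N7 past C4. At the outset the twist about C6-C2 of molecule A is about 70°, at the top 3°, at the finish about 80°. The dihedral angle N8-C6-C2-C4 of molecule A measures -176° at the top. Where N8 of molecule A passes C3, the nearest approach is H1···H3 at 1.85 Å, and where N7 of molecule A passes C4, N7···Br5 closes to 2.94 Å at the top. The potential was trained to reproduce ωB97M-V/def2-TZVPD results. C6-C2 of molecule A stays at 1.48 Å throughout, and the angle N7-C6-C2 of molecule A moves from 124° through 122° at the top to 125°. Now for the cost. The scale is gas-phase electronic energy, and a barrier counts from the starting form. The turn costs a 10.5 kcal/mol barrier for molecule A. One starting conformer of each molecule was followed. The end of molecule A lies at 0.5 kcal/mol against the start, which counts as level.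

On to molecule B, taking the same steps in order. Going through the plane brings C13 of molecule B past C15 and S14 past C11. The angle between the two ring planes of molecule B is about 55° at the outset, 0° at the top and about 55° at the finish. Where C13 of molecule B passes C15, C12···H15 closes to 2.26 Å at the top, and a turn about C13-C12 of molecule B comes with the motion. This turn takes a climb of 3.9 kcal/mol to the saddle point for molecule B. One saddle point was located for each molecule, and no further one was sought. End minus start of molecule B comes to 0.0 kcal/mol, and the two count as level. From molecule B to molecule A the barrier goes up by 6.6 kcal/mol. Read that gap against the whole drawings, ring systems included. These are different molecules, so a gap in barrier need not come from the axis alone.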